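Start with the bonds that have to be made and broken, and keep this drawing in front of you: `c1coc([C@H:7]2[N:8]=[CH:2][CH2:4]2)c1>>c1coc(/[CH:7]=[N:8]/[CH:2]=[CH2:4])c1`. Which bond goes? C4-C7 breaks. That cut opens the four-membered ring of C7, N8, C2 and C4, and you are left with a chain. What gets made? You will find no new link between two atoms that were apart in the reactant: C4 stays bonded to C2, C2 to N8, and N8 to C7. Three bonds change their order: C4-C2 rises to a double bond, N8-C7 rises to a double bond, and C2-N8 drops to a single bond.

Now count electrons, as you do with curved arrows. The pair that held C4 to C7 becomes the second bond between C4 and C2. The second pair of the double bond between C2 and N8 becomes the second bond between N8 and C7. That is the whole bookkeeping for these four atoms.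

Check the hydrogens next. C4 carries two on both sides of the arrow, C2 carries one, C7 carries one and N8 carries none, so no hydrogen moves. And the furan ring? It hangs on C7 on both sides of the arrow, and its bonds are drawn the same in the reactant and in the product. Read along the product from C4: a double bond to C2, a single bond to N8, a double bond to C7, and then the furan ring. C7 is a stereocentre in the reactant as drawn, and in the product that stereocentre is gone, with C7 now part of a double bond.

You have both ends of the path in view. How high is the saddle point between them?

Each number in a solvent rests on single points at the gas-phase geometries, in electronic energy at B3LYP-D3(BJ)/def2-SVP, and is set against the gas phase; the barrier is counted from the minimum at the reactant end of the path; up to 0.5 kcal/mol counts as about the same. The calculation gives this ring opening a barrier of 24.8 kcal/mol in the gas phase. For acetonitrile, the conductor-like model raises the barrier by 0.3 kcal/mol; SMD raises it by 1.3 kcal/mol: the first counts as about the same as in the gas phase. For toluene, the conductor-like model raises the barrier by 0.2 kcal/mol; SMD raises it by 1.0 kcal/mol: the first counts as about the same as in the gas phase. In the conductor-like model the barrier comes out about the same in acetonitrile and in toluene: 0.1 kcal/mol apart. The charges are IAO charges. The labelled atoms are C7, the carbon bearing the furan ring, then N8, C2 and C4 as drawn; C4-C7 breaks, C4-C2 rises to a double bond, N8-C7 rises to a double bond, and C2-N8 drops to a single bond. Signs aside, the labelled atoms bear about as much charge at the transition state as at the reactant end of the path. In every 100 steps computed alike whose labelled atoms bear about as much charge, signs aside, at the transition state, acetonitrile in the conductor-like model lowers the barrier in 48, raises it in 17 and leaves it about the same in 35: this step belongs to the 35 with about the same barrier; in SMD acetonitrile raises this step's barrier.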